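Here are the atom labels for the bonds to be made and broken: `N#CC[N:5]=[N+:7]=[N-:1].C/[CH:4]=[CH:3]/C=O>>C[C@H:4]1[N:1]=[N:7][N:5](CC#N)[C@@H:3]1C=O`. The step drawn here, read from left to right, is a 1,3-dipolar cycloaddition of an azide to an alkene. Two bonds have to be made: N5-C3 forms and N1-C4 forms. No atom leaves, and no bond is lost outright. N5-N7 drops to a single bond, and C3-C4 drops to a single bond. N7-N1 is drawn as a double bond on both sides of the arrow.

The azide is `N#CC[N:5]=[N+:7]=[N-:1]`, a chain of three nitrogens. N5 is the end of that chain that carries the cyanomethyl group, a methylene joined to a cyano group. N7 stands in the middle and carries the formal positive charge. N1 is the other end; it has no substituent and carries the formal negative charge. The alkene is `C/[CH:4]=[CH:3]/C=O`, crotonaldehyde, with a trans double bond as drawn. C3 is the alkene carbon that carries the aldehyde group, and C4 is the alkene carbon that carries the methyl group; each also has one hydrogen. The labels pair the substituted azide end N5 with the aldehyde-bearing carbon C3, and the bare end N1 with the methyl-bearing carbon C4.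

The product, `C[C@H:4]1[N:1]=[N:7][N:5](CC#N)[C@@H:3]1C=O`, has a new five-membered ring made of C3, C4, N1, N7 and N5, with no formal charge on any nitrogen. C3 and C4 keep the aldehyde group and the methyl group, and both are now drawn as stereocentres. N5 keeps the cyanomethyl group.

The geometries come from B3LYP-D3(BJ)/def2-SVP; the barriers, electronic energies in the gas phase, count from the separated molecules. 12.2 kcal/mol at B3LYP-D3(BJ)/def2-SVP, 18.5 kcal/mol at ωB97M-V/def2-TZVP: this step's barrier moves by +6.3 kcal/mol between the two. Over 443 steps of the class, computed alike, that change has a median of +6.3 kcal/mol; its middle eight tenths run from +5.4 kcal/mol to +7.2 kcal/mol: this step lies inside that span. A next step of this class computed alike: its barrier at B3LYP-D3(BJ)/def2-SVP plus the class's median, give or take 0.9 kcal/mol, is what to expect at ωB97M-V/def2-TZVP: it held in eight of ten or more of these steps. For this step the sum is 18.5 kcal/mol and the barrier at ωB97M-V/def2-TZVP 18.5 kcal/mol: 0.0 kcal/mol apart, within the allowance.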